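`CC[C@@:3]1(C2OCCO2)[CH2:9][C:1](=O)[O:4]1>>CC[C:3](C1OCCO1)=[CH2:9].O=[C:1]=[O:4]`

`CC[C@@:3]1(c2cc(F)cc(F)c2)[CH2:9][C:1](=O)[O:4]1>>CC[C:3](c1cc(F)cc(F)c1)=[CH2:9].O=[C:1]=[O:4]`

Taken from left to right as drawn, the one reaction is a loss of carbon dioxide from a beta-lactone ([2+2] cycloreversion to an alkene) and so is the other.

Both reactions share one core on the left-hand side: a four-membered ring of C3, C9, C1 and O4, in which C1 also carries a carbonyl oxygen and C3 carries an ethyl group and the group that differs. The right-hand side of each holds two molecules: an alkene containing C3 and C9, and carbon dioxide, made up of C1, O4 and the former carbonyl oxygen. In both reactions, C9-C1 and C3-O4 are gone from the right-hand side, and the ring with them. C3-C9 rises to a double bond, and O4-C1 rises to a double bond. No new pair of atoms becomes bonded.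

The changed group stands on C3. In the 1,3-dioxolan-2-yl member it is a five-membered ring with two oxygen atoms, bonded to C3 through the ring carbon between them. In the 3,5-difluorophenyl member it is a benzene ring with fluorine atoms on two carbons, neither of them adjacent to the ring carbon bonded to C3. On the left-hand side the group is therefore on a ring atom bonded to O4 and C9; on the right-hand side it is on an alkene carbon, the same C3. Its oxygen atoms are separated from C3 by one carbon, its fluorine atoms by three carbons.

Two reaction energies within 1.0 kcal/mol of each other are too close to call; otherwise the more negative one is named as the lower; a reaction energy is, for both members, the difference between the separate, relaxed molecules of the two sides, left-hand side subtracted from right-hand side; the level B3LYP-D3(BJ)/def2-SVP and electronic energy are common to the four reaction energies; the four numbers rest on the structures optimised in the gas phase.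

The 1,3-dioxolan-2-yl member has a reaction energy of -3.4 kcal/mol in the gas phase, the 3,5-difluorophenyl member one of -7.7 kcal/mol: a difference of 4.3 kcal/mol, and the 3,5-difluorophenyl member lies lower.

The reaction energies in a conductor-like polarizable continuum model of toluene are -2.3 kcal/mol (the 1,3-dioxolan-2-yl member) and -6.3 kcal/mol (the 3,5-difluorophenyl member): the 3,5-difluorophenyl member is lower in reaction energy by 4.0 kcal/mol.

The 3,5-difluorophenyl member's reaction energy less the 1,3-dioxolan-2-yl member's equals the energy of an exchange on paper, in which the 3,5-difluorophenyl member's reaction runs forwards and the 1,3-dioxolan-2-yl member's backwards.

On going from the gas phase to the conductor-like model of toluene the reaction energy of the 1,3-dioxolan-2-yl member shifts by +1.1 kcal/mol, the one of the 3,5-difluorophenyl member by +1.4 kcal/mol: the difference goes from -4.3 kcal/mol to -4.0 kcal/mol, a change of 0.3 kcal/mol.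

In this class, where 196 pairs of 106 reactions are counted, the median shift of a reaction energy is 1.4 kcal/mol in size, the median change of a difference 0.3 kcal/mol; eight in ten differences change by 0.5 kcal/mol or less; ranking is possible in the gas phase for 140 pairs: in the conductor-like model of toluene the ranking comes out the same in 133, opposite in none, too close to call in 7; this pair was itself counted.

If a further pair from the class is to be judged, the difference in the gas phase is kept as the estimate in the conductor-like model of toluene, with 0.5 kcal/mol either way covering eight cases out of ten; of the 140 ranked pairs the ranking survives in 133; one reaction energy alone shifts by 1.4 kcal/mol in the median, at least double the 0.3 kcal/mol of a difference; the counts compare one setting with the other and give no verdict on the continuum model.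

In this pair the difference changes by 0.3 kcal/mol, within the rule's 0.5 kcal/mol; in the gas phase as in the conductor-like model of toluene, the lower reaction energy belongs to the 3,5-difluorophenyl member.

How often such an estimate holds was counted on some computed cases of the class; for further cases it may hold less often.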